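In the step `CC(C)(c1ccc(F)cc1)[C:1]#[CH:9].C[B:7](Cl)[Cl:8]>>CC(C)(c1ccc(F)cc1)/[C:1](=[CH:9]/[B:7](C)Cl)[Cl:8]`, where partner A is `[CH:9]#[C:1]C(C)(C)c1ccc(F)cc1`, which bears C1 and C9, and partner B is `C[B:7](Cl)[Cl:8]`, which bears B7 and Cl8, which bonds change, how far has each come at the transition state, and how high is the barrier?

The frontier orbitals open the answer. The calculation places the HOMO of partner A at -6.7 eV at B3LYP-D3(BJ)/def2-SVP and the LUMO of partner A at -0.6 eV at B3LYP-D3(BJ)/def2-SVP. For the second molecule it places the HOMO of partner B at -8.4 eV at B3LYP-D3(BJ)/def2-SVP and the LUMO of partner B at -1.1 eV at B3LYP-D3(BJ)/def2-SVP. Which partner gives electrons to which? The gap from the HOMO of partner A to the LUMO of partner B at B3LYP-D3(BJ)/def2-SVP, 5.6 eV, is smaller than the gap from the HOMO of partner B to the LUMO of partner A at B3LYP-D3(BJ)/def2-SVP, 7.8 eV.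

The step drawn here, read from left to right, is a haloboration of an alkyne, boron and the halogen adding to one side over four centres.

Now the drawn structures. C9 is the terminal alkyne carbon and keeps its hydrogen. C1 is the internal alkyne carbon, attached to a quaternary carbon that carries two methyl groups and a fluorophenyl ring. B7 carries a methyl group and two chlorines, one of which is Cl8. C9-B7 forms, C1-Cl8 forms and B7-Cl8 breaks, so Cl8 passes from boron to carbon. C9-C1 is drawn as a triple bond on the left and as a double bond on the right. Do these three bonds change in step, or does one run ahead of the others? Does the chlorine carry charge with it as it moves?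

Charges are IAO charges and bond orders are Wiberg bond orders in the IAO basis, at B3LYP-D3(BJ)/def2-SVP. The optimised saddle point, with a single imaginary frequency of 213i cm-1, has lengths of 1.67 Å for C9-B7 and 2.53 Å for C1-Cl8 and 1.97 Å for B7-Cl8 at the transition state. Its bond orders are a bond order of 0.71 for C9-B7, a bond order of 0.20 for C1-Cl8 and a bond order of 0.78 for B7-Cl8. The alkyne link has a bond order of 2.14 for C9-C1. How do the new bonds compare? At the transition state, C1-Cl8 is less advanced than C9-B7, and at the transition state, C9-B7 is further along than B7-Cl8. Where on the path does this structure lie? This is a central transition state, and the three forming and breaking bonds have made 41% of their change in bond order on average at the transition state. Which bond carries the motion across the saddle? In the calculation, of the stretching of the three forming and breaking bonds in the imaginary mode, C1-Cl8 makes up 79%.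

What happens to the charges of the migrating chlorine and its new carbon? The optimised structures show Cl8 with a charge of -0.06 e at the reactant end of the path and Cl8 with a charge of -0.23 e at the transition state. For the carbon, they show C1 with a charge of -0.02 e at the reactant end of the path and C1 with a charge of 0.22 e at the transition state.

Energies come next, and energies are given in electronic energy at ωB97M-V/def2-TZVP//B3LYP-D3(BJ)/def2-SVP in the gas phase and a barrier is counted from the separated molecules, unless something else is named. What does it cost to bend each partner into shape? The electronic distortion energy of partner A at B3LYP-D3(BJ)/def2-SVP in the gas phase, 19.0 kcal/mol, is smaller than that of partner B, 29.1 kcal/mol. Against this cost stands an electronic interaction energy of -40.9 kcal/mol between the two distorted partners at the transition state at B3LYP-D3(BJ)/def2-SVP in the gas phase.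

How high is the barrier? The calculation arrives at an 11.8 kcal/mol barrier above the separated molecules, in electronic energy at ωB97M-V/def2-TZVP//B3LYP-D3(BJ)/def2-SVP in the gas phase. Where does the step end? It ends at a -17.5 kcal/mol reaction energy between the separate, relaxed molecules of the two sides, in electronic energy at ωB97M-V/def2-TZVP//B3LYP-D3(BJ)/def2-SVP in the gas phase.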